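Look at `N#[C:3][N:8]([CH-:2]N)[N:1]=[NH2+]` as drawn, and begin with the neighbours of N8. That central nitrogen carries three groups: the cyano group through C3, the carbon C2, and N1. C2 bears an amino group, one hydrogen and the formal negative charge. N1 is doubly bonded to a terminal nitrogen, which holds two hydrogens and the formal positive charge. What can move here? The cyano group sits on N8, and you can see two atoms one bond away from N8 that could receive it: N1 and C2.

You have a fork, then, and both branches share one event: N8-C3 breaks on each. On path 2, N1-C3 forms, C2-N8 rises to a double bond, and the bond from N1 to the terminal nitrogen drops to a single bond. The full change, with its labels, is `N#[C:3][N:8]([N:1]=[NH2+])[CH-:2]N>>N#[C:3][N:1](N)/[N:8]=[CH:2]\N`. That path leaves the cyano group on N1, beside an amino nitrogen, in `N#[C:3][N:1](N)/[N:8]=[CH:2]\N`. On path 1, C2-C3 forms, N8-N1 rises to a double bond, and the bond from N1 to the terminal nitrogen drops to a single bond. Here the full change is `N#[C:3][N:8]([N:1]=[NH2+])[CH-:2]N>>N#[C:3][CH:2](N)/[N:8]=[N:1]/N`. This path leaves the cyano group on C2, beside the amino group, in `N#CC(N)/N=N/N`, with a chain of three nitrogens. Both products are neutral as drawn.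

What should you expect from these structures alone? The forecaster argued that N1 would already be electron poor. It reasoned that a cyano group would be a poor carrier in a shift toward such an atom. The forecaster thought that C2 would serve path 2 only indirectly, and that the electron flow would be longer. For path 1 the forecaster reasoned that C2 should be strongly nucleophilic and that C3 should be electrophilic. The forecaster expected that path 1 would have the lower barrier, and it guessed a clear gap between the two.

Barriers are counted from the minimum at the reactant end of the path; unless something else is named they are given in electronic energy, in the gas phase, at ωB97M-V/def2-TZVP//B3LYP-D3(BJ)/def2-SVP. The blind forecast that path 1 would have the lower barrier holds: the barrier in electronic energy above the minimum at the reactant end of the path at ωB97M-V/def2-TZVP//B3LYP-D3(BJ)/def2-SVP in the gas phase on path 2, 33.6 kcal/mol, is higher than that on path 1, 30.6 kcal/mol. Now the size of the gap. The blind forecast of 7.0 kcal/mol for the gap by which path 1 would lie below the other, both barriers taken in electronic energy above the minimum at the reactant end of the path at ωB97M-V/def2-TZVP//B3LYP-D3(BJ)/def2-SVP in the gas phase, came out 4.0 kcal/mol too large.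

How does each path reach its saddle point? The bond orders are of Wiberg's kind, in the IAO basis, at B3LYP-D3(BJ)/def2-SVP. Take path 2: its optimised structure has lengths of 1.71 Å for N1-C3 and 1.41 Å for N8-C3 at the transition state of path 2. At that point the two forming and breaking bonds have made 29% of their change in bond order on average.

Turn to path 1. Three of the four labelled atoms form a ring at its transition state, and one changing bond between labelled atoms, N8-N1, lies outside that ring. The calculation has lengths of 1.90 Å for C2-C3 and 1.49 Å for N8-C3 at the transition state of path 1. Here the two forming and breaking bonds have made 31% of their change in bond order on average.

Where does the fork stand now? The barrier in electronic energy above the minimum at the reactant end of the path at ωB97M-V/def2-TZVP//B3LYP-D3(BJ)/def2-SVP in the gas phase of path 2 lies 3.0 kcal/mol above that of path 1. Path 1 is favoured over path 2, of the paths computed.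

What sets the two saddle points apart? Begin with what they share. The transition state is early in both paths. On the bonds taken as a pair, the mean share of their change in bond order that the two forming and breaking bonds have made at the transition state of path 1, 31%, and that at the transition state of path 2, 29%, are about the same.

In what do they differ? The synchronicity at the transition state of path 1, 0.83, is larger than that at the transition state of path 2, 0.59. Look next at the bond that both paths break, where N8-C3 at the transition state of path 1, 1.49 Å, is longer than that bond at the transition state of path 2, 1.41 Å. Does the N8-C3 distance at the transition state go along with the barrier here? In this pair the lower barrier in electronic energy above the minimum at the reactant end of the path at ωB97M-V/def2-TZVP//B3LYP-D3(BJ)/def2-SVP in the gas phase goes with the longer N8-C3 distance at the transition state.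

Now the reaction energies. The reaction energy in electronic energy between the minima at the two ends of the path at ωB97M-V/def2-TZVP//B3LYP-D3(BJ)/def2-SVP in the gas phase on path 1, -41.6 kcal/mol, is lower than that on path 2, -30.7 kcal/mol.

How do the barriers look at the level used for the geometries? Path 2 comes to a barrier on path 2 of 34.4 kcal/mol in electronic energy above the minimum at the reactant end of the path at B3LYP-D3(BJ)/def2-SVP in the gas phase. Path 1 comes to a barrier on path 1 of 27.2 kcal/mol in electronic energy above the minimum at the reactant end of the path at B3LYP-D3(BJ)/def2-SVP in the gas phase.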